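Let us begin with what is drawn on the board. The difluoromethyl member runs as `FC(F)[C:7](=[CH2:8])[N-:1][N+:9]#[C:4]c1ccccc1>>FC(F)[C:7]1=[N:1][N:9]=[C:4](c2ccccc2)[CH2:8]1`. The phenoxy member starts from `c1ccc(O[C:7](=[CH2:8])[N-:1][N+:9]#[C:4]c2ccccc2)cc1` and ends at `c1ccc(O[C:7]2=[N:1][N:9]=[C:4](c3ccccc3)[CH2:8]2)cc1`. Everything in the two drawings matches, from the phenyl ring on C4 along the chain of N9 and N1, except for one group, and that group sits on C7.

Now let us see what that position means. C7 is a reacting atom. It carries the double bond to C8 and the single bond to N1 at the start. In the course of the step, C7-C8 drops to a single bond and N1-C7 rises to a double bond. At the other end of the chain, C4-N9 is drawn as a triple bond in the reactant and as a double bond in the product. C4-C8 forms, and it is the one new bond as drawn. Each product holds a five-membered ring. The varied group therefore stands on an atom whose own two bonds change, and right next to C8, one end of the new bond.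

What happens to the barrier when the difluoromethyl group gives way to the phenoxy group? And what do we find at the two transition states? For the energies, what follows is electronic energy at ωB97M-V/def2-TZVP on geometries from B3LYP-D3(BJ)/def2-SVP in the gas phase wherever nothing else is named, with each barrier counted from the reactant at its lowest located minimum. Going from the difluoromethyl member to the phenoxy member raises the barrier in electronic energy above the reactant at its lowest located minimum at ωB97M-V/def2-TZVP//B3LYP-D3(BJ)/def2-SVP in the gas phase by 1.4 kcal/mol, from 13.9 kcal/mol to 15.3 kcal/mol. The method behind the geometries gives its own pair of barriers: the barrier in electronic energy above the reactant at its lowest located minimum at B3LYP-D3(BJ)/def2-SVP in the gas phase for the difluoromethyl member, 18.2 kcal/mol, and that for the phenoxy member, 18.5 kcal/mol, are about the same.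

Let us put the two transition states side by side. For what comes next, the bond orders are of Wiberg's kind, in the IAO basis and the charges are IAO charges, at B3LYP-D3(BJ)/def2-SVP. As for the position on the path, the transition state is early in both members. We take the new bond C4-C8 and its carbon C4 to begin with. On these two, the two members are about the same in the C4-C8 distance and the charge on C4, all at the transition state.

Where does each step end? Looking at the two products, the reaction energy in electronic energy between the separate, relaxed molecules of the two sides at ωB97M-V/def2-TZVP//B3LYP-D3(BJ)/def2-SVP in the gas phase for the difluoromethyl member, -50.5 kcal/mol, and that for the phenoxy member, -49.5 kcal/mol, are about the same.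

Let us go back to the transition state and to the other end of the new bond, the carbon beside the varied group. There, the charge on C8 at the transition state of the phenoxy member, -0.42 e, is more negative than that at the transition state of the difluoromethyl member, -0.36 e.

Which charge on C8 goes with the lower barrier in this pair?

In this pair the lower barrier in electronic energy above the reactant at its lowest located minimum at ωB97M-V/def2-TZVP//B3LYP-D3(BJ)/def2-SVP in the gas phase goes with the less negative charge on C8 at the transition state.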